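`CO[C:1](C)=[C:8]=O.CCC[CH:3]=[O:4]>>CCC[C@H:3]1[C@:1](C)(OC)[C:8](=O)[O:4]1`

`CC(C)[C:1](C)=[C:8]=O.CCC[CH:3]=[O:4]>>CCC[C@@H:3]1[C@@:1](C)(C(C)C)[C:8](=O)[O:4]1`

The pair shown is made of two reactions of a single class: from left to right as drawn, a [2+2] cycloaddition of a ketene with a carbonyl compound to a beta-lactone each time.

The methoxy member and the isopropyl member start from the same aldehyde on the left-hand side, a straight chain of four carbons that ends in C3, which carries one hydrogen and is double-bonded to O4. Beside it stands a ketene in each member, with C1 double-bonded to C8 and C8 double-bonded to its own oxygen. On the right-hand side, each member has one molecule, a beta-lactone with a four-membered ring. The atoms of that ring are C1, C3, O4 and C8. Two bonds are present on the right-hand side that are absent on the left: C1-C3 forms, and C8-O4 forms. C1-C8 drops to a single bond, and C3-O4 drops to a single bond. The changed group stands on C1, next to a methyl group. In the methoxy member it is a methoxy group, bonded to C1 through its oxygen; in the isopropyl member it is an isopropyl group, bonded to C1 through its central carbon. On the left-hand side, this group sits on a carbon of the ketene. On the right-hand side, it sits on the same atom, now a ring carbon bonded to C3 and C8.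

What is compared throughout is the reaction energy at B3LYP-D3(BJ)/def2-SVP in the gas phase; reactants and products keep the structures optimised at B3LYP-D3(BJ)/def2-SVP, where their harmonic frequencies are computed as well; a difference of 1.0 kcal/mol or less is too close to call; above that, the lower reaction energy is the more negative or less positive one; right-hand side less left-hand side, taken between the separate, relaxed molecules of the two sides: that is either member's reaction energy; each free energy is that of ideal gases at 1 atm and 298.15 K; where two molecules become one, the free motion of two is traded for vibration in one, and the entropy so lost puts the reaction energy in free energy above the electronic one. For the reaction energy in electronic energy the calculation returns -41.4 kcal/mol for the methoxy member and -34.4 kcal/mol for the isopropyl member, so that the methoxy member lies 7.0 kcal/mol lower. In free energy, -22.7 kcal/mol is computed as the reaction energy of the methoxy member, -15.4 kcal/mol as that of the isopropyl member; the methoxy member's reaction energy is the lower of the two, by 7.3 kcal/mol. Subtracting the methoxy member's reaction energy from the isopropyl member's gives the energy of a formal exchange: the isopropyl member's reaction forwards, the methoxy member's backwards. As the kind of energy changes, the methoxy member's reaction energy shifts by +18.7 kcal/mol, the isopropyl member's by +19.0 kcal/mol; the difference reads +7.0 kcal/mol in electronic energy and +7.3 kcal/mol in free energy and so changes by 0.3 kcal/mol. Within the class (461 counted pairs from 357 reactions), the median shift of a reaction energy is 18.1 kcal/mol in size, the median change of a difference 0.3 kcal/mol; eight in ten differences change by 0.7 kcal/mol or less; 393 pairs can be ranked in electronic energy, and in free energy the ranking is unchanged in 378, reversed in none and lost, as too close, in 15; this pair was itself counted. In the case of one more pair from this class, take the difference as it stands in electronic energy and use that value in free energy: eight pairs out of ten stay within 0.7 kcal/mol; the ranking is kept in 378 of 393 ranked pairs; the 0.3 kcal/mol of a difference compares with 18.1 kcal/mol for a reaction energy on its own: at least double; agreement between the two settings is counted; the accuracy of the harmonic treatment is a separate matter. Carried over unchanged, this pair's difference would be off by 0.3 kcal/mol, within the 0.7 kcal/mol allowed; and the methoxy member keeps the lower reaction energy from electronic energy to free energy.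

How often such an estimate holds was counted on some computed cases of the class; for further cases it may hold less often.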